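How high is the barrier when this ketene meets this carbonyl compound, and how much does the number depend on the level of theory?

Let us begin with the bonds in the reaction as drawn, `C[CH:2]=[C:1]=O.CN(C)c1ccc([CH:8]=[O:9])cc1>>CN(C)c1ccc([C@@H:8]2[C@@H:2](C)[C:1](=O)[O:9]2)cc1`. Two bonds form: C2-C8, which links the methyl-bearing carbon of the ketene to the ring-bearing carbon of the carbonyl group, and C1-O9, which links the central carbon of the ketene to the carbonyl oxygen. C2-C1 drops to a single bond, and C8-O9 drops to a single bond. The methyl group and the ring with its dimethylamino group are carried along as drawn. The product holds a four-membered ring with a carbonyl group on it.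

As drawn, from left to right, this step is a [2+2] cycloaddition of a ketene with a carbonyl compound to a beta-lactone.

The saddle point and the minima on both sides were optimised at B3LYP-D3(BJ)/def2-SVP. Every other level in this answer is a single point on those structures. That leaves three open questions. How high is the barrier at the level of the geometry? What do the single points give on the same structures? How far does each of them lie from the starting number?

Unless something else is named, an energy here is an electronic energy at B3LYP-D3(BJ)/def2-SVP in the gas phase, and a barrier is counted from the separated molecules. For this step the calculation finds a 13.2 kcal/mol barrier in electronic energy above the separated molecules at B3LYP-D3(BJ)/def2-SVP in the gas phase.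

Now the single points, one at a time. The first of them comes to a 17.8 kcal/mol barrier in electronic energy above the separated molecules at B3LYP/def2-SVP//B3LYP-D3(BJ)/def2-SVP in the gas phase. Changing the basis set, we have a 16.2 kcal/mol barrier in electronic energy above the separated molecules at B3LYP-D3(BJ)/def2-TZVP//B3LYP-D3(BJ)/def2-SVP in the gas phase. The next single point brings a 10.9 kcal/mol barrier in electronic energy above the separated molecules at PBE0-D3(BJ)/def2-SVP//B3LYP-D3(BJ)/def2-SVP in the gas phase. The remaining one yields a 20.4 kcal/mol barrier in electronic energy above the separated molecules at ωB97X-D/6-311+G(d,p)//B3LYP-D3(BJ)/def2-SVP in the gas phase.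

What about the two ends of the step, the reactants and the product? At the level of the geometry, the step has a reaction energy in electronic energy between the separate, relaxed molecules of the two sides at B3LYP-D3(BJ)/def2-SVP in the gas phase that comes to -26.9 kcal/mol. The first single point has a reaction energy in electronic energy between the separate, relaxed molecules of the two sides at B3LYP/def2-SVP//B3LYP-D3(BJ)/def2-SVP in the gas phase that comes to -21.7 kcal/mol. Changing the basis set, we find a reaction energy in electronic energy between the separate, relaxed molecules of the two sides at B3LYP-D3(BJ)/def2-TZVP//B3LYP-D3(BJ)/def2-SVP in the gas phase that comes to -21.3 kcal/mol. The next single point brings a reaction energy in electronic energy between the separate, relaxed molecules of the two sides at PBE0-D3(BJ)/def2-SVP//B3LYP-D3(BJ)/def2-SVP in the gas phase that comes to -35.1 kcal/mol. The remaining one yields a reaction energy in electronic energy between the separate, relaxed molecules of the two sides at ωB97X-D/6-311+G(d,p)//B3LYP-D3(BJ)/def2-SVP in the gas phase that comes to -28.6 kcal/mol.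

That leaves your second question, the distance of each barrier from the starting number, taken in the same order. Begin with the dispersion term: at B3LYP-D3(BJ)/def2-SVP, in electronic energy, the D3(BJ) dispersion term lowers the barrier, counted from the separated molecules, by 4.6 kcal/mol. For the basis set, set against B3LYP-D3(BJ)/def2-SVP, B3LYP-D3(BJ)/def2-TZVP//B3LYP-D3(BJ)/def2-SVP raises the barrier, counted from the separated molecules, by 2.9 kcal/mol, both in electronic energy in the gas phase. Next, set against B3LYP-D3(BJ)/def2-SVP, PBE0-D3(BJ)/def2-SVP//B3LYP-D3(BJ)/def2-SVP lowers the barrier, counted from the separated molecules, by 2.3 kcal/mol, both in electronic energy in the gas phase. Finally, set against B3LYP-D3(BJ)/def2-SVP, ωB97X-D/6-311+G(d,p)//B3LYP-D3(BJ)/def2-SVP raises the barrier, counted from the separated molecules, by 7.2 kcal/mol, both in electronic energy in the gas phase.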